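On the aldehyde `[O:3]=[CH:6]C(F)F`, a difluoromethyl group sits on C6, the carbon doubly bonded to O3. The ethyl diene `[CH2:2]=[C:7](C)[C:4](=[CH2:8])CC` carries a methyl group on C7 and an ethyl group on C4. The methoxy diene `[CH2:2]=[C:7](C)[C:4](=[CH2:8])OC` has a methoxy group on C4 in place of the ethyl group. C7 is bonded to the end carbon C2, and C4 is bonded to the end carbon C8.

Drawn whole, the ethyl member runs `CC[C:4]([C:7](C)=[CH2:2])=[CH2:8].FC(F)[CH:6]=[O:3]>>CC[C:4]1=[C:7](C)[CH2:2][C@H:6](C(F)F)[O:3][CH2:8]1`. C2-C6 and C8-O3 form, C6-O3, C2-C7 and C4-C8 drop to single bonds, C4-C7 rises to a double bond, and a ring of six atoms closes. The group that varies therefore sits next to a reacting atom: C4 is the neighbour of C8, which gains a bond to O3.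

What should this change do to the barrier? The forecaster reasoned that the aldehyde was strongly electron-poor. It reasoned that a more electron-rich diene would have a lower barrier. It thought the methoxy oxygen would be a strong donor through its lone pair. The forecaster judged that the ethyl group would be only a weak donor. The forecaster concluded that the methoxy member would have the lower barrier. It guessed a definite gap between the two members.

Unless something else is named, an energy here is an electronic energy at ωB97M-V/def2-TZVP on geometries from B3LYP-D3(BJ)/def2-SVP in the gas phase and a barrier is counted from the separated molecules. The blind forecast that the methoxy member would have the lower barrier does not hold: the barrier in electronic energy above the separated molecules at ωB97M-V/def2-TZVP//B3LYP-D3(BJ)/def2-SVP in the gas phase for the ethyl member, 18.8 kcal/mol, is lower than that for the methoxy member, 21.4 kcal/mol. As to the size of the gap, the blind forecast of 4.0 kcal/mol for the gap by which the methoxy member would lie below the other, both barriers taken in electronic energy above the separated molecules at ωB97M-V/def2-TZVP//B3LYP-D3(BJ)/def2-SVP in the gas phase, came out 6.6 kcal/mol too large.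

In the calculation, the barrier in electronic energy above the separated molecules at ωB97M-V/def2-TZVP//B3LYP-D3(BJ)/def2-SVP in the gas phase of the ethyl member lies 2.6 kcal/mol below that of the methoxy member. A second pair of barriers stands beside these: the barrier in electronic energy above the separated molecules at B3LYP-D3(BJ)/def2-SVP in the gas phase for the methoxy member, 14.1 kcal/mol, is higher than that for the ethyl member, 11.2 kcal/mol.

Where do the reacting atoms stand at the saddle point? Each member's transition state is exo, its reacting atoms forming a ring of six. Bond orders are Wiberg bond orders in the IAO basis and charges are IAO charges, at B3LYP-D3(BJ)/def2-SVP. The group on C4 stands next to C8. The bond to ask about next is C8-O3, and with it the atoms at the other reacting positions. The two members are about the same in the share of its change in bond order that C8-O3 has made, the charge on C2, the charge on C6 and the charge on O3, all at the transition state.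

The other new bond is C2-C6, at the opposite end of the diene. The share of its change in bond order that C2-C6 has made at the transition state of the methoxy member, 52%, is larger than that at the transition state of the ethyl member, 46%. Within the methoxy member, C2-C6 is further along than C8-O3 at the transition state of the methoxy member.

Where does the step end? Both members close to the ring products, and the reaction energy in electronic energy between the separate, relaxed molecules of the two sides at ωB97M-V/def2-TZVP//B3LYP-D3(BJ)/def2-SVP in the gas phase for the ethyl member, -35.2 kcal/mol, is lower than that for the methoxy member, -29.8 kcal/mol.

Back at the transition state, the remaining atom is C8, the neighbour of the carbon that bears the varied group. The charge on C8 at the transition state of the methoxy member, -0.21 e, is more negative than that at the transition state of the ethyl member, -0.14 e.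

Does the charge on C8 go along with the barrier in this pair?

In this pair the lower barrier in electronic energy above the separated molecules at ωB97M-V/def2-TZVP//B3LYP-D3(BJ)/def2-SVP in the gas phase goes with the less negative charge on C8 at the transition state.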